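How does this cyclobutenone open, and what should I allow for on its barrier?

Begin with the groups that sit on the reacting atoms in the reaction as drawn: `CO[C:5]1=[CH:3][C@@H:2](OC(C)(C)C)[C:1]1=O>>CO[C:5](/[CH:3]=[CH:2]/OC(C)(C)C)=[C:1]=O`. The step drawn here, read from left to right, is an electrocyclic ring opening of a cyclobutenone to a vinylketene.

The reactant has a ring of four carbon atoms, so let us walk round it by the labels. C1 is the ketone carbon: it has its doubly bonded oxygen and single bonds to C2 and C5. C5 carries a methoxy group, and the ring's double bond joins it to C3. C3 carries one hydrogen and has C5 and C2 as its ring neighbours. C2 carries one hydrogen and a tert-butoxy group, and it is the one stereocentre of the molecule. The ketone carbon C1 therefore has the methoxy-bearing carbon on one side and the tert-butoxy-bearing carbon on the other, with the ether oxygen of the tert-butoxy group attached directly to C2.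

Now take the changes bond by bond. No atom leaves and none arrives, because reactant and product are the same set of atoms joined differently. C1-C2 breaks, and that one break opens the ring. C1-C5 rises to a double bond. C3-C2 rises to a double bond. C5-C3 drops to a single bond.

The product is an open chain. C1 now bears its oxygen and a double bond to C5, as the carbon of a ketene, and C5 keeps the methoxy group. C2 has lost its stereocentre: it bears its hydrogen and the tert-butoxy group on a new double bond, drawn trans, with C5 on C3 opposite the tert-butoxy oxygen on C2.

Counted from the reactant at its lowest located minimum: electronic energies, gas phase, geometries from B3LYP-D3(BJ)/def2-SVP throughout.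

24.6 kcal/mol at B3LYP/def2-SVP, 24.6 kcal/mol at B3LYP-D3(BJ)/def2-SVP: this step's barrier moves by 0.0 kcal/mol between the two.

Eight of ten of the 578 steps of its class computed alike show a move between -1.3 kcal/mol and +0.1 kcal/mol, with a median of -0.5 kcal/mol: this step lies inside that span.

The class's median move, -0.5 kcal/mol, is small: what counts on a next step of this class computed alike is the allowance: the barrier at B3LYP/def2-SVP with the median added came within 0.8 kcal/mol of the barrier at B3LYP-D3(BJ)/def2-SVP in eight of ten or more of these steps.

Held against this step: the sum, 24.1 kcal/mol, lies 0.5 kcal/mol from the barrier at B3LYP-D3(BJ)/def2-SVP, 24.6 kcal/mol: inside the allowance.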